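Start with the ring of five reacting atoms at the saddle point, and read it off the reaction as drawn: `C/[N:9]=[N+:3](\C)[N-:2]C(=O)C(F)(F)F.c1coc([C:1]#[CH:8])n1>>C[N:9]1[N:3](C)[N:2](C(=O)C(F)(F)F)[CH:8]=[C:1]1c1ncco1`. As drawn, from left to right, this step is a 1,3-dipolar cycloaddition of an azimine to an alkyne.

Which atoms are they? N9, N3 and N2 belong to the azimine, C1 and C8 to the alkyne. Take the azimine, `C/[N:9]=[N+:3](\C)[N-:2]C(=O)C(F)(F)F`, as a chain of three nitrogens. N9, at one end, carries a methyl group and a double bond to N3. N3, in the middle, carries another methyl group and the positive formal charge. N2, at the other end, carries the negative formal charge and a trifluoroacetyl group: a carbonyl carbon joined to N2 and to a trifluoromethyl group.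

And the alkyne, `[CH:8]#[C:1]c1ncco1`? It is a terminal alkyne. C8 carries a hydrogen. C1 carries an oxazole ring, joined through the ring carbon that stands between the ring's oxygen and its nitrogen.

Which bonds form? Two: N9-C1 and N2-C8. Each end of the nitrogen chain bonds to one carbon of the alkyne: the methyl-bearing N9 to the oxazole-bearing C1, the acylated N2 to the hydrogen-bearing C8. What happens to the multiple bonds? N9-N3 drops to a single bond, and C1-C8 drops to a double bond.

What is new in the product, `C[N:9]1[C:1](c2ncco2)=[CH:8][N:2](C(=O)C(F)(F)F)[N:3]1C`? It has a five-membered ring of three nitrogens in a row and two carbons, and it has no formal charges. N9 and N3 each bear a methyl group, N2 bears the trifluoroacetyl group, C8 bears its hydrogen and C1 its oxazole ring.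

Both barriers count from the separated molecules, at B3LYP-D3(BJ)/def2-SVP in the gas phase, with geometries and harmonic frequencies of that level; in this class two molecules meet at the saddle point. The energy that vibrations keep at absolute zero, the zero-point energy, differs between starting point and saddle point: that difference is added. In electronic energy 3.2 kcal/mol, with zero-point energy 3.8 kcal/mol: this reaction's correction comes to +0.6 kcal/mol. Four in five of 338 counted reactions of the class show a correction from +0.7 kcal/mol to +1.3 kcal/mol, median +1.0 kcal/mol. Adding 1.0 kcal/mol to the electronic barrier of each of these reactions gave the one with zero-point energy to within 0.3 kcal/mol in at least four cases in five: the margin to keep. Here: 4.2 kcal/mol by the sum, 3.8 kcal/mol by the calculation: 0.4 kcal/mol apart, outside the margin.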